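`CC1(C)C[C@H:1]2[CH:2]=[N:9][C@:4]1(C)[N:3]=[N:7]2>>CC1(C)C[CH:1]=[CH:2][N:9]=[C:4]1C.[N:7]#[N:3]`

`CC(C)[C@]1(C)C[C@@H:1]2[CH:2]=[N:9][C@@:4]1(C)[N:3]=[N:7]2>>CC(C)[C@]1(C)C[CH:1]=[CH:2][N:9]=[C:4]1C.[N:7]#[N:3]`

The two reactions shown share their class: either one, taken from left to right as drawn, is a retro-Diels-Alder loss of dinitrogen from the bridged adduct of an azine and an alkene or allene.

In the methyl member and the isopropyl member alike, the left-hand side is one bridged bicycle with C1 and C4 as its bridgeheads. Three two-atom bridges join these bridgeheads: C2 and N9; N3 and N7; and a methylene carbon on C1 bonded to a quaternary carbon on C4. The right-hand side of each reaction holds two molecules: dinitrogen and a six-membered ring. That ring runs through C1, C2, N9, C4, the quaternary carbon and the methylene carbon. C4-N3 breaks and N7-C1 breaks. N3-N7 rises to a triple bond, and N3 and N7 make up the dinitrogen. C4-N9 rises to a double bond. C1-C2 rises to a double bond. C2-N9 drops to a single bond. The one changed group stands on the quaternary carbon, which carries two methyl groups in the methyl member and one methyl group and one isopropyl group in the isopropyl member. That carbon is bonded directly to C4 on both sides of each reaction. The changed group therefore sits next to an atom whose bonds change.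

Lower means more negative or less positive, and a lower member is named only where the two differ by more than 1.0 kcal/mol; the structures of reactants and products were optimised once, at B3LYP-D3(BJ)/def2-SVP, and their harmonic frequencies come from that level too; the reaction energies compared come from the single level B3LYP-D3(BJ)/def2-SVP, for the gas phase; one definition serves both members: right-hand side less left-hand side, taken between the separate, relaxed molecules of the two sides; free energy is meant at 298.15 K, with each molecule as an ideal gas at 1 atm; both reactions split one molecule into two; the entropy gained with the new free motion enters only the free energy, with a minus sign.

The methyl member has a reaction energy of -31.9 kcal/mol in electronic energy, the isopropyl member one of -33.1 kcal/mol; the two differ by 1.2 kcal/mol, with the isopropyl member the lower.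

The reaction energies in free energy are -47.1 kcal/mol (the methyl member) and -48.3 kcal/mol (the isopropyl member); the isopropyl member's reaction energy is the lower of the two, by 1.2 kcal/mol.

The difference, the isopropyl member's reaction energy less the methyl member's, is what a formal exchange would cost or give: the isopropyl member's reaction forwards together with the methyl member's backwards.

On going from electronic energy to free energy the reaction energy of the methyl member shifts by -15.2 kcal/mol, the one of the isopropyl member by -15.2 kcal/mol; the difference is -1.2 kcal/mol both times: unchanged to the tenth.

Within the class (416 counted pairs from 385 reactions), signs aside, the median is 15.3 kcal/mol for a reaction energy's shift and 0.2 kcal/mol for a difference's change, and 0.4 kcal/mol bounds the change in eight pairs out of ten; for the 191 pairs that can be ranked in electronic energy, the ranking in free energy is the same in 174, reversed in none and too close to call in 17; this pair is one of the pairs counted for the class.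

For a pair of the class that was not counted, take the difference as it stands in electronic energy and use that value in free energy: eight pairs out of ten stay within 0.4 kcal/mol; the ranking is kept in 174 of 191 ranked pairs; single reaction energies are shifted at least twice as much, 15.3 kcal/mol against 0.2 kcal/mol in the median; agreement between the two settings is counted; the accuracy of the harmonic treatment is a separate matter.

The rule holds exactly here: the difference is the same to the tenth at both settings; in electronic energy as in free energy, the lower reaction energy belongs to the isopropyl member.

How often such an estimate holds was counted on some computed cases of the class; for further cases it may hold less often.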